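The forecaster's first look went to the one ring that changes: `c1coc([C@H:4]2[CH:5]=[CH:7][CH2:6][CH:10]=[CH:9]2)c1>>c1coc(-[c:4]2[cH:5][cH:7][cH:6][cH:10][cH:9]2)c1.[H][H]`. As drawn, from left to right, this step is a loss of dihydrogen from a cyclohexa-1,4-diene to an arene. The drawing settles the inventory. The ring has six atoms, C4 carries the furan ring and H4, and C6 carries H6. C5-C7 and C10-C9 are the double bonds of the starting ring. H4-C4 and C6-H6 break, and H4-H6 forms.

What would such a step cost? The forecaster reasoned that the cost would come from stretching two carbon-hydrogen bonds at once. It also expected the two hydrogens to have to approach each other across the ring. The forecaster thought that the furan ring on C4 would weaken H4-C4 and so ease the climb. What would the saddle point look like? The forecaster pictured both carbon-hydrogen bonds as clearly stretched. It argued that H4-H6 should already be short, since the new bond would have to be well developed to compensate for the two breaking bonds. The energy released should pull the transition state toward the reactant side, while the need to form H4-H6 should pull it the other way. The forecaster concluded that the transition state would be central.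

Each of these claims needs its own test, and the shape of the path has to be known before any of them. The path runs in one stage, and its saddle point has a single imaginary frequency of 1570i cm-1.

How high is that saddle point? What follows is electronic energy at ωB97M-V/def2-TZVP on geometries from B3LYP-D3(BJ)/def2-SVP in the gas phase wherever nothing else is named, with each barrier counted from the minimum at the reactant end of the path. What do the different methods give on the same geometries? With the saddle point and the minima on both sides kept as optimised at B3LYP-D3(BJ)/def2-SVP, the barrier in electronic energy above the minimum at the reactant end of the path in the gas phase comes to 42.8 kcal/mol at B3LYP-D3(BJ)/def2-SVP, 43.5 kcal/mol at B3LYP-D3(BJ)/def2-TZVP, 48.2 kcal/mol at M06-2X/6-31G(d), 42.5 kcal/mol at PBE0-D3(BJ)/def2-SVP and 47.3 kcal/mol at ωB97M-V/def2-TZVP. The blind forecast of 44.0 kcal/mol for the barrier in electronic energy above the minimum at the reactant end of the path at ωB97M-V/def2-TZVP//B3LYP-D3(BJ)/def2-SVP in the gas phase came out 3.3 kcal/mol too low. How do the two ends of the path compare? The calculation arrives at a reaction energy in electronic energy between the minima at the two ends of the path at ωB97M-V/def2-TZVP//B3LYP-D3(BJ)/def2-SVP in the gas phase that comes to -4.2 kcal/mol. Does a continuum around the molecule shift the height of the saddle point? Going from the gas phase to the SMD (solvation model based on density) continuum model of acetonitrile at B3LYP-D3(BJ)/def2-SVP, in electronic energy, moves the barrier, counted from the reactant at its lowest located minimum, by 0.1 kcal/mol, which counts as about the same. For the other solvent, going from the gas phase to the SMD (solvation model based on density) continuum model of toluene at B3LYP-D3(BJ)/def2-SVP, in electronic energy, moves the barrier, counted from the reactant at its lowest located minimum, by 0.3 kcal/mol, which counts as about the same.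

Next come the distances, starting with the two hydrogens. How short must their contact become? The path ends with H4-H6 at 0.76 Å at the product end of the path. The optimised saddle point has H4-H6 at 1.05 Å at the transition state. The forecast of 1.05 Å for H4-H6 came out exactly right, which counts as a hit.

What of the bond at the carbon that bears the furan ring? The path opens with H4-C4 at 1.11 Å at the reactant end of the path. The saddle point has H4-C4 at 1.51 Å at the transition state. The forecast of 1.47 Å for H4-C4 came out 0.04 Å too short, which counts as a hit.

The bond at C6 still has to be checked. Its starting value is C6-H6 at 1.11 Å at the reactant end of the path, and the saddle point has C6-H6 at 1.45 Å at the transition state.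

Distances alone leave open how much of each bond survives, so the electrons have to be consulted. By bond order is meant the Wiberg bond order in the IAO basis, by charge the IAO charge, at B3LYP-D3(BJ)/def2-SVP. The bond order of H4-C4 at the transition state, 0.45, and that of C6-H6, 0.49, are about the same, and along the path H4-C4 and C6-H6 change together. For the new bond, the saddle point shows an H4-H6 bond order of 0.40 at the transition state. What has happened meanwhile to the double bonds of the ring? The same structure has a C5-C7 bond order of 1.73 and a C10-C9 bond order of 1.74.

Do the departing hydrogens carry charge with them? At the start of the path, the calculation has 0.15 e on H4 at the reactant end of the path and 0.14 e on H6. The saddle point has 0.03 e on H4 at the transition state and 0.05 e on H6.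

One question remains: where on the way from reactant to products does the saddle point stand? For the new bond, H4-H6 has covered 40% of the way to its product bond order. For the two old bonds, H4-C4 has covered 50% of the way to its product bond order, and C6-H6 has covered 47% of the way to its product bond order. On average the three forming and breaking bonds stand at 46% of their change in bond order. The blind forecast that the transition state would be central holds: the saddle point is central.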